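`C[N:9](C)[CH:4](C)[NH:6][C:1](=O)O`

A ring of four atoms at the saddle point, alternating carbon and nitrogen as C1, N6, C4 and N9, carries all the bond changes of this step: `C[N:9](C)[CH:4](C)[NH:6][C:1](=O)O>>[H]/[N:6]=[CH:4]\C.C[N:9](C)[C:1](=O)O`. This step is classed by the bonds that change in it: a carbon-nitrogen bond forms, two carbon-nitrogen bonds break and a carbon-nitrogen single bond becomes a double bond; the other members are steps that start from one molecule, taken from a public data set and computed anew, that share this pattern. The class takes in which changing bonds share an atom and leaves out all else in a structure; in size the members go up to 10 non-hydrogen atoms. The reactant is a single neutral molecule, a substituted carbamic acid, and its two ends are joined through C4. This saturated carbon bears one hydrogen, a methyl group and two nitrogen atoms, N9 and N6. The two nitrogens differ as drawn. N9 is a tertiary amine nitrogen: it carries two methyl groups besides its bond to C4, and no hydrogen. N6 carries one hydrogen and links C4 to C1. C1 is the carbon of the acid group, bearing a carbonyl oxygen and a hydroxyl group in addition to its nitrogen. In the step, C4-N9 breaks and N6-C1 breaks, while N9-C1 forms and C4-N6 rises to a double bond. The one reactant molecule gives two neutral product molecules. The first is the imine `[H]/[N:6]=[CH:4]\C`, in which N6 bears one hydrogen and a double bond to C4. The second is dimethylcarbamic acid, `C[N:9](C)[C:1](=O)O`, in which C1 now bears the dimethylamino nitrogen N9. One level throughout, B3LYP-D3(BJ)/def2-SVP, geometries and harmonic frequencies included; 298.15 K, an ideal gas at 1 atm; in this class one molecule passes through the saddle point; each barrier is taken from the minimum at the reactant end of the path. From electronic to Gibbs free energy a barrier adds three changes: zero-point energy, thermal enthalpy, and entropy times minus the temperature. In electronic energy the barrier is 59.8 kcal/mol, in free energy 57.9 kcal/mol: this step's correction comes to -1.9 kcal/mol. Four in five of 156 counted steps of the class show a correction from -3.6 kcal/mol to -0.6 kcal/mol, median -1.9 kcal/mol; this step's correction lies inside that range. With only the electronic barrier of a further step in hand: take off 1.9 kcal/mol, keep 1.7 kcal/mol as margin; at least four of five counted steps lay inside. For this step the median correction gives 57.9 kcal/mol, the computed barrier 57.9 kcal/mol: a gap of 0.0 kcal/mol, inside the margin.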